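The exam asks for the path of `C[N-:7][N+:5]#[C:4]C(F)(F)F.FC(F)(F)C[C:3]#[CH:1]>>C[n:7]1[n:5][c:4](C(F)(F)F)[c:3](CC(F)(F)F)[cH:1]1`, for the place of its transition state and for the height of its barrier.

At the reactant end, the nitrile imine holds the chain C4, N5, N7. C4 carries a trifluoromethyl group and is triple-bonded to N5, which bears the positive formal charge; N7 is singly bonded to N5, bears the negative formal charge and carries a methyl group. The alkyne has its triple bond between C3 and C1. C1 is the terminal carbon and carries one hydrogen, while C3 carries a methylene group that leads to a second trifluoromethyl group. None of the new connections exists yet in these drawn structures.

On the right, C4 is bonded to C3 and N7 to C1, so the two bonds that form are C4-C3 and N7-C1. The drawn product holds a ring of five atoms. Going round it, N7 is joined to N5, N5 to C4, C4 to C3, C3 to C1 and C1 back to N7. The methyl group stands on N7, the two fluorinated groups stand on the neighbouring atoms C4 and C3, and the hydrogen stands on C1. The formal charges of the left side are gone from the drawing. C4-N5 and C3-C1, drawn as triple bonds on the left, are ring bonds on the right.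

The step drawn here, read from left to right, is a 1,3-dipolar cycloaddition of a nitrile imine to an alkyne. The path runs in one stage.

For the numbers, what follows is electronic energy at B3LYP-D3(BJ)/def2-SVP in the gas phase, with each barrier counted from the complex of the two partners, wherever nothing else is named. Further, bond orders are Wiberg bond orders in the IAO basis.

Along the path the atoms to watch are C4, C3, N7 and C1: the point at 1% of the stretch of the path in which the bonds change has an electronic energy at B3LYP-D3(BJ)/def2-SVP in the gas phase of 7.3 kcal/mol above the complex of the two partners, with 2.60 Å for C4-C3 (bond order 0.07), 2.65 Å for N7-C1 (0.07).

Where does the transition state lie? The transition state lies at 22% of the stretch of the path in which the bonds change.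

How high is the barrier? The calculation gives a barrier of 9.5 kcal/mol at B3LYP-D3(BJ)/def2-SVP in the gas phase, in electronic energy, above the complex of the two partners, and beside it stands a barrier of 11.8 kcal/mol at ωB97M-V/def2-TZVP//B3LYP-D3(BJ)/def2-SVP in the gas phase, in electronic energy, above the complex of the two partners.

How far have the two forming bonds changed at that saddle point? At the transition state the two forming bonds stand, on average, at 15% of their change in bond order; under 40% counts as early and over 60% as late, so it is early; the per cent of the stretch measures something else, the place on the way.

Next, for C4-C3 and N7-C1, the point at 25% of the stretch of the path in which the bonds change has an electronic energy at B3LYP-D3(BJ)/def2-SVP in the gas phase of 9.3 kcal/mol above the complex of the two partners, with 2.30 Å for C4-C3 (bond order 0.25), 2.40 Å for N7-C1 (0.22).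

At 25% of that stretch the path is not yet at its end: the energy there lies 121.6 kcal/mol above the minimum at the product end of the path. The calculation finds a -112.3 kcal/mol reaction energy at B3LYP-D3(BJ)/def2-SVP in the gas phase, in electronic energy, between the minima at the two ends of the path.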